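I start with the drawing: `O=C[C:1](/[CH:4]=[CH:7]\[CH:5]=[CH2:8])=[O:3]>>O=C[C:1]1=[CH:4][CH:7]=[CH:5][CH2:8][O:3]1`. O3 is the carbonyl oxygen on C1. C1 also carries the aldehyde group. C4, C7 and C5 each carry one hydrogen. C8 is a methylene end. C1 and C5 stand cis across C4-C7. I commit to the bonds. C8-O3 forms. C1-O3 drops to a single bond and C4-C1 rises to a double bond. C7-C4 drops to a single bond and C5-C7 rises to a double bond. C8-C5 drops to a single bond. The product is a six-membered ring with the aldehyde group on C1.

As drawn, from left to right, this step is a 6 pi electrocyclic ring closure.

What should the climb cost? The forecaster reasoned that the closure itself should be easy. It expected the main cost to lie in coiling the chain and in giving up carbonyl character at C1. The forecaster assumed that the lowest minimum would be an extended conformer, and that the coiling cost would come on top of the closure.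

And the reaction energy? The forecaster reasoned that trading the carbon-oxygen pi bond for a new carbon-oxygen single bond would by itself come out close to thermoneutral or slightly uphill. It expected the aldehyde group on C1 to stay conjugated in the product. It expected the reactant to give up only weak conjugation between its two carbonyl groups. The forecaster judged that these features would tip the closure downhill.

Now I need numbers. What follows is electronic energy at ωB97M-V/def2-TZVP on geometries from B3LYP-D3(BJ)/def2-SVP in the gas phase wherever nothing else is named, with each barrier counted from the reactant at its lowest located minimum. The calculation gives a barrier of 20.6 kcal/mol in electronic energy above the reactant at its lowest located minimum at ωB97M-V/def2-TZVP//B3LYP-D3(BJ)/def2-SVP in the gas phase. The blind forecast of 23.0 kcal/mol for the barrier in electronic energy above the reactant at its lowest located minimum at ωB97M-V/def2-TZVP//B3LYP-D3(BJ)/def2-SVP in the gas phase lies 2.4 kcal/mol over the calculated value.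

I keep that figure as my reference and walk through the kinds of energy. Zero-point energy comes next, with a barrier of 20.5 kcal/mol in electronic energy with zero-point energy above the reactant at its lowest located minimum at ωB97M-V/def2-TZVP//B3LYP-D3(BJ)/def2-SVP in the gas phase. Enthalpy then stands at a barrier of 19.8 kcal/mol in enthalpy above the reactant at its lowest located minimum at ωB97M-V/def2-TZVP//B3LYP-D3(BJ)/def2-SVP in the gas phase. The harmonic route to free energy comes to a barrier of 21.7 kcal/mol in free energy (harmonic, 1 atm) above the reactant at its lowest located minimum at ωB97M-V/def2-TZVP//B3LYP-D3(BJ)/def2-SVP in the gas phase. Grimme's treatment of low modes gives each vibration an entropy between that of a harmonic oscillator and that of a free rotor, the softer the vibration the closer to the rotor, while zero-point energy and enthalpy stay harmonic. With that treatment I have a barrier of 21.5 kcal/mol in free energy (low modes after Grimme, 1 atm) above the reactant at its lowest located minimum at ωB97M-V/def2-TZVP//B3LYP-D3(BJ)/def2-SVP in the gas phase. The standard state is the last switch. The harmonic route now gives a barrier of 21.7 kcal/mol in free energy (harmonic, 1 M) above the reactant at its lowest located minimum at ωB97M-V/def2-TZVP//B3LYP-D3(BJ)/def2-SVP in the gas phase. The low-mode route gives a barrier of 21.5 kcal/mol in free energy (low modes after Grimme, 1 M) above the reactant at its lowest located minimum at ωB97M-V/def2-TZVP//B3LYP-D3(BJ)/def2-SVP in the gas phase.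

Now the zero of the count. Up to here it was the reactant at its lowest located minimum. The minimum at the reactant end of the path is a starting point of its own. Counted from it, I get a barrier of 15.4 kcal/mol in electronic energy above the minimum at the reactant end of the path at ωB97M-V/def2-TZVP//B3LYP-D3(BJ)/def2-SVP in the gas phase.

Where does the step lead? The path has a reaction energy of -10.5 kcal/mol in electronic energy between the minima at the two ends of the path at ωB97M-V/def2-TZVP//B3LYP-D3(BJ)/def2-SVP in the gas phase. It also has a reaction energy of -7.8 kcal/mol in electronic energy between the minima at the two ends of the path at B3LYP-D3(BJ)/def2-SVP in the gas phase. The separate molecules have a reaction energy of -5.2 kcal/mol in electronic energy between the separate, relaxed molecules of the two sides at ωB97M-V/def2-TZVP//B3LYP-D3(BJ)/def2-SVP in the gas phase. The blind forecast of -3.0 kcal/mol for the reaction energy in electronic energy between the separate, relaxed molecules of the two sides at ωB97M-V/def2-TZVP//B3LYP-D3(BJ)/def2-SVP in the gas phase lies 2.2 kcal/mol over the calculated value.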